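`CN(C)C(=O)[C@:6]12[CH:1]=[CH:4][C@H:5]([CH:3]=[CH:7]1)[CH2:9][CH2:2]2`

The bonds to weigh are C6-C2 and C5-C9, and around them C6-C1, C6-C7, C4-C5, C5-C3, C9-C2, C1-C4 and C3-C7, all in this reaction: `CN(C)C(=O)[C@:6]12[CH:1]=[CH:4][C@H:5]([CH:3]=[CH:7]1)[CH2:9][CH2:2]2>>CN(C)C(=O)[c:6]1[cH:1][cH:4][cH:5][cH:3][cH:7]1.[CH2:9]=[CH2:2]`. As drawn, from left to right, this step is a retro-Diels-Alder loss of an alkene from a bicyclooctadiene to an arene.

The reactant is a bicyclic skeleton of eight carbons with two bridgeheads, C6 and C5. Three two-carbon bridges join them. One runs through C1 and C4, drawn with a double bond between them. A second runs through C7 and C3, also drawn with a double bond. The third runs through C2 and C9, a saturated pair of methylene groups, with C2 on C6 and C9 on C5. Any two bridges close a six-membered ring with the bridgeheads.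

The two bridgeheads differ. C6 carries the dimethylamide group, bonded through its carbonyl carbon, and has no hydrogen. C5 carries one hydrogen. C1, C4, C3 and C7 carry one hydrogen each. The carbonyl carbon, its oxygen and the nitrogen with its two methyl groups take part in none of the changes.

C6-C2 and C5-C9 are the two bonds that break, one at each bridgehead, and they are what holds the saturated bridge to the skeleton. No pair of atoms that is unbonded in the reactant becomes bonded. C9-C2 rises to a double bond, and that pair comes away as ethene, with no substituent on it.

The other product is new in its ring: C6, C1, C4, C5, C3 and C7 now form an arene ring of six carbons. C6-C1, C6-C7, C4-C5 and C5-C3 gain double-bond character, and C1-C4 and C3-C7 give up double-bond character. C6 now bears the dimethylamide group as a ring substituent, and C5 is a ring carbon with its one hydrogen.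

Both barriers count from the reactant at its lowest located minimum, at B3LYP-D3(BJ)/def2-SVP in the gas phase, with geometries and harmonic frequencies of that level; in this class one molecule passes through the saddle point. Vibrations keep half a quantum each even at absolute zero: the zero-point energy; its change on the way to the saddle point goes into the barrier. The barrier goes from 29.0 kcal/mol in electronic energy to 26.3 kcal/mol with zero-point energy: by -2.7 kcal/mol. 113 reactions of the class are counted: their median correction is -2.7 kcal/mol, and four of five run from -3.0 kcal/mol to -2.5 kcal/mol. Among these reactions a correction of -2.7 kcal/mol brought the electronic barrier to the one with zero-point energy, within a margin of 0.3 kcal/mol, in at least four cases in five. 29.0 kcal/mol less 2.7 kcal/mol leaves 26.3 kcal/mol; computed: 26.3 kcal/mol; the gap, 0.0 kcal/mol, lies inside the margin. B3LYP-D3(BJ)/def2-SVP puts this step's electronic barrier too low: on the same geometries ωB97M-V/def2-TZVP gives 36.0 kcal/mol.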